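`CC[C:1]#[N+:6][CH2-:8].CC(=O)O[CH:7]=[CH2:9]>>CC[C:1]1=[N:6][CH2:8][CH2:9][C@H:7]1OC(C)=O`

`CC[C:1]#[N+:6][CH2-:8].C1CC1[CH:7]=[CH2:9]>>CC[C:1]1=[N:6][CH2:8][CH2:9][C@H:7]1C1CC1`

The two reactions drawn here belong to one class: read from left to right, each is a 1,3-dipolar cycloaddition of a nitrile ylide to an alkene.

The single change between the two structures is the group on C7: the acetoxy member carries an acetoxy group there, bound through its oxygen, and the cyclopropyl member carries a cyclopropyl ring, bound through one of its ring carbons. The ylide partner is the same molecule in both, a nitrile ylide with an ethyl group on C1, a formal positive charge on N6 and a formal negative charge on the methylene carbon C8. The alkene partner is vinyl acetate in the acetoxy member and vinylcyclopropane in the cyclopropyl member; in each, C7 is the substituted end and C9 the methylene end. In both reactions two bonds form, C1-C7 and C8-C9, and no bond breaks as drawn. C7-C9 drops to a single bond, and C1-N6 drops from a triple to a double bond. C7 is one of the atoms that gains a bond, and the changed group sits directly on it. Each product holds a five-membered ring with an imine double bond in it. That ring runs through C1, N6, C8, C9 and C7, with the ethyl group on C1 and the acetoxy or cyclopropyl group on C7.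

At 1.0 kcal/mol or less a gap counts as too close to call; a barrier means, for both members, the height above the separated molecules; both levels use one set of geometries, optimised at B3LYP-D3(BJ)/def2-SVP; all barriers here are electronic energies in the gas phase.

At M06-2X/def2-TZVP one finds a barrier of 4.8 kcal/mol for the acetoxy member and of 7.3 kcal/mol for the cyclopropyl member, a gap of 2.5 kcal/mol with the acetoxy member as the lower.

For the acetoxy member the barrier at ωB97M-V/def2-TZVP is 4.7 kcal/mol, for the cyclopropyl member it is 6.7 kcal/mol; the acetoxy member's is the lower by 2.0 kcal/mol.

Going from M06-2X/def2-TZVP to ωB97M-V/def2-TZVP, the barrier of the acetoxy member moves by -0.1 kcal/mol, that of the cyclopropyl member by -0.6 kcal/mol; the gap, the cyclopropyl member's barrier less the acetoxy member's, goes from +2.5 kcal/mol to +2.0 kcal/mol: a move of 0.5 kcal/mol.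

Over 102 counted pairs, made of 130 reactions of this class, a barrier's move has a median size of 0.3 kcal/mol, a gap's move one of 0.2 kcal/mol, and eight of ten gaps move by no more than 0.4 kcal/mol; where the gap is called at M06-2X/def2-TZVP, in 80 pairs, the order holds at ωB97M-V/def2-TZVP in 77, turns in none and is too close to call in 3; this pair is one of those counted.

For a further pair of this class, the gap at ωB97M-V/def2-TZVP is usually found within 0.4 kcal/mol of the gap at M06-2X/def2-TZVP; a barrier by itself moves by 0.3 kcal/mol in the median, more than a gap (0.2 kcal/mol) but less than twice as far; these numbers are on the change of level alone, not on how true either level is.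

Here the gap moves by 0.5 kcal/mol, which is beyond the allowance of 0.4 kcal/mol; and the order stands: the lower barrier is the acetoxy member's at M06-2X/def2-TZVP and at ωB97M-V/def2-TZVP.

How often such an estimate holds was counted on some computed cases of the class; for further cases it may hold less often.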